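Seeing `COC(=O)C[NH2+:4][BH3-:7].COC[CH:1]=[O:5]>>COC(=O)C[NH:4][BH2:7].COC[CH2:1][OH:5]`, one would expect boron to deliver the hydridic H7 to C1 and nitrogen to deliver the protic H4 to O5. The step drawn here, read from left to right, is a transfer of two hydrogens from an amine borane to a carbonyl group. Partner A is `[BH3-:7][NH2+:4]CC(=O)OC`, which bears B7, H4, N4 and H7, and partner B is `COC[CH:1]=[O:5]`, which bears C1 and O5. In partner A, N4 carries H4, a second hydrogen and a methylene group bearing the ester, and it has a formal positive charge. B7 carries H7 and two further hydrogens, and it has a formal negative charge. In partner B, C1 carries the methoxymethyl group and is double-bonded to O5. As drawn, H4-O5 and H7-C1 form, while H4-N4 and B7-H7 break, and C1-O5 drops to a single bond.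

The forecaster reasoned that the ester group would make the hydrogen on nitrogen more acidic and would ease the proton transfer. It reasoned that the same group would also drain boron and that this drain would slow the hydride transfer. The methoxymethyl group was thought to make C1 a slightly better acceptor. The forecaster judged that these opposed pulls would fix the height of the barrier. The forecaster expected the hydride transfer to run ahead of the proton transfer. H7 should stand between B7 and C1 with the new bond to carbon partly made. H4 should remain essentially attached to N4 with that bond only slightly stretched. The forecaster reasoned that a partly made hydride bond and a barely started proton transfer in a strongly exothermic step would average to a central transition state.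

What follows is electronic energy at ωB97M-V/def2-TZVP on geometries from B3LYP-D3(BJ)/def2-SVP in the gas phase, with each barrier counted from the separated molecules, wherever nothing else is named. The path runs in one stage. Across the step the calculation has a reaction energy that comes to -25.4 kcal/mol between the separate, relaxed molecules of the two sides, in electronic energy at ωB97M-V/def2-TZVP//B3LYP-D3(BJ)/def2-SVP in the gas phase. The climb comes out as a 4.0 kcal/mol barrier above the separated molecules, in electronic energy at ωB97M-V/def2-TZVP//B3LYP-D3(BJ)/def2-SVP in the gas phase. The blind forecast of 16.0 kcal/mol for the barrier in electronic energy above the separated molecules at ωB97M-V/def2-TZVP//B3LYP-D3(BJ)/def2-SVP in the gas phase came out 12.0 kcal/mol too high.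

Next come the frontier orbitals of the two separate molecules. The gap from the HOMO of partner A to the LUMO of partner B at B3LYP-D3(BJ)/def2-SVP, 6.4 eV, and the gap from the HOMO of partner B to the LUMO of partner A at B3LYP-D3(BJ)/def2-SVP, 6.5 eV, are about the same.

The geometry follows, beginning on the boron side. The optimised structures have a B7-H7 distance of 1.23 Å at the reactant end of the path and a B7-H7 distance of 1.36 Å at the transition state. For the carbon that receives this hydrogen, the computed path has an H7-C1 distance of 1.11 Å at the product end of the path and an H7-C1 distance of 1.39 Å at the transition state. The forecast of 1.55 Å for H7-C1 came out 0.16 Å too long. The nitrogen side shows an H4-N4 distance of 1.03 Å at the reactant end of the path and an H4-N4 distance of 1.14 Å at the transition state. The forecast of 1.12 Å for H4-N4 came out 0.02 Å too short, which counts as a hit. The oxygen that receives the other hydrogen has an H4-O5 distance of 0.97 Å at the product end of the path and an H4-O5 distance of 1.38 Å at the transition state.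

Electron distribution is the next question. The bond orders are of Wiberg's kind, in the IAO basis and the charges are IAO charges, at B3LYP-D3(BJ)/def2-SVP. Among the bonds to the moving hydrogens, the bond order of B7-H7 at the transition state, 0.52, is smaller than that of H4-N4, 0.60, and the bond order of H4-O5 at the transition state, 0.28, is smaller than that of H7-C1, 0.41. The heavy-atom frame shows C1-O5 with a bond order of 1.38 at the transition state and B7-N4 with a bond order of 0.90. The moving hydride position carries -0.06 e on H7 at the reactant end of the path and 0.05 e on H7 at the transition state. Its boron has -0.36 e on B7 at the reactant end of the path and -0.17 e on B7 at the transition state. The carbonyl carbon has 0.29 e on C1 at the reactant end of the path and 0.18 e on C1 at the transition state, and its oxygen has -0.39 e on O5 at the reactant end of the path and -0.55 e on O5 at the transition state.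

There remains the look of the transition state. B7-H7 has made 46% of its change in bond order, and H7-C1 has made 44% of its change in bond order. H4-O5 has made 27% of its change in bond order, and H4-N4 has made 27% of its change in bond order. The four forming and breaking bonds have made 36% of their change in bond order on average. The blind forecast that the transition state would be central does not hold: the transition state is early.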